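The path starts at its reactant end, where every bond still stands as drawn on the left of this reaction: `CC[C:8]#[C:9]CC.Cl[B:6](Cl)[Cl:3]>>CC/[C:8](=[C:9](\CC)[Cl:3])[B:6](Cl)Cl`.

The step drawn here, read from left to right, is a haloboration of an alkyne, boron and the halogen adding to one side over four centres.

What are the two molecules at that end? One is an alkyne of six carbons, `CC[C:8]#[C:9]CC`, with its triple bond between C8 and C9 at the centre of the chain. The other is boron trichloride, `Cl[B:6](Cl)[Cl:3]`, in which the boron atom B6 holds three chlorine atoms, one of them labelled Cl3. Neither molecule holds a ring, and neither carries a formal charge.

Which groups sit on the reacting atoms? C8 bears one ethyl group and C9 bears one ethyl group, so the alkyne is drawn alike from both ends, and neither carbon of the triple bond carries a hydrogen. Each ethyl group is joined to the triple bond through its methylene end. Beside Cl3, B6 bears two further chlorine atoms, and these stay on boron from one end of the path to the other.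

Which bonds must change? Two bonds form and one breaks. C8-B6 forms, and it joins boron to one carbon of the alkyne. C9-Cl3 forms on the other carbon of the alkyne. B6-Cl3 breaks, so the chlorine labelled Cl3 leaves boron and ends up on carbon. These bonds run among C8, C9, B6 and Cl3, the four centres of the step. Between the two carbons, C8-C9 drops to a double bond.

What stands at the product end? One molecule, `CC/[C:9]([Cl:3])=[C:8](\CC)[B:6](Cl)Cl`, holds every atom of the two partners. C8 carries its ethyl group and the boron atom with two chlorines, and C9 carries its ethyl group and Cl3. As drawn, B6 and Cl3 stand on one side of the double bond, and the two ethyl groups stand on the other. B6 is bound to C8 and to two chlorine atoms.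

How far along the path between these two ends does the saddle point lie?

A bond's progress is the share made of its change in Wiberg bond order from end to end of the path; the energies, electronic, in the gas phase, at B3LYP-D3(BJ)/def2-SVP, count from the complex of the two partners. 12.9 kcal/mol up to the saddle point, -5.4 kcal/mol from end to end of the path. The saddle point has C8-B6 at 1.65 Å (bond order 0.75), C9-Cl3 at 2.43 Å (bond order 0.28) and B6-Cl3 at 1.96 Å (bond order 0.77). The 35 steps of its class, computed alike, have a median of 41% for how far the three forming and breaking bonds have come at the saddle point, and eight of ten lie between 36% and 46%; here it is 48% on the mean: this step lies over the upper end of that span. Cut in two at their median reaction energy, -12.2 kcal/mol, these steps part so: the more downhill half has its saddle points at a median of 40%, the other half at 43%: in this class the bonds have come less far at the saddle points of the more downhill steps; this step is of the less downhill half. Its class beside two others computed alike, in the order of their median reaction energies; each gives that median and the median of how far the bonds have come at the saddle points: 78 steps of the kind a Diels-Alder reaction with an alkyne as the dienophile: -54.9 kcal/mol, 29%; this step's own class, 35 steps: -12.2 kcal/mol, 41%; 60 steps of the kind a four-centre elimination of a hydrogen halide: +14.1 kcal/mol, 50%. Eight of ten or more of the steps of this step's class keep within 5 points of its median; allow for as much on a next step of the class; less far the more downhill that next step is.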